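Look at `C/[CH:2]=[C:8](N)/[CH:1]=[C:5](/C)N>>C[CH:2]1[CH:1]2[C:8]1(N)[C:5]2(C)N` and read the groups off it: C8 carries an amino group, C5 carries an amino group and a methyl group, C2 carries a methyl group and a hydrogen, and C1 carries a hydrogen. The steps classed with this one are steps that start from one molecule, taken from a public data set and computed anew; they share one pattern of bonds with it: two carbon-carbon bonds form and two carbon-carbon double bonds become single bonds. For the class it counts which bonds change and which of them share an atom, nothing else in the molecule; no member has more than 9 non-hydrogen atoms.

What is the reactant, then? It is an open chain of four carbons in the order C2, C8, C1, C5, with one double bond between C2 and C8 and another between C1 and C5. C8 and C1 are the inner carbons, and C2 and C5 are the chain ends. Which bonds change? C8-C5 forms and C1-C2 forms, so you see each inner carbon bond to the outer end of the other double bond. C8-C2 drops to a single bond, and C5-C1 drops to a single bond. At the saddle point the reacting atoms form a ring of four atoms. And the product? What is new in it is a pair of three-membered rings, one of C1, C2 and C8 and one of C1, C5 and C8, sharing an edge. C1 and C8 each bear three ring carbons now, C2 and C5 two.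

Geometries from B3LYP-D3(BJ)/def2-SVP; on them electronic energies in the gas phase, barriers from the minimum at the reactant end of the path. The barrier of this step: 80.0 kcal/mol at B3LYP-D3(BJ)/def2-SVP; 77.6 kcal/mol at ωB97M-V/def2-TZVP; the move, -2.4 kcal/mol. The class's own record, 53 steps computed alike: a median move of +0.1 kcal/mol, eight of ten from -5.1 kcal/mol to +2.6 kcal/mol: this step lies inside that span. In the median the class hardly moves, by +0.1 kcal/mol: what matters is the allowance; for a next step of this class computed alike, add the class's median to its barrier at B3LYP-D3(BJ)/def2-SVP and allow 5.2 kcal/mol either way for the barrier at ωB97M-V/def2-TZVP: eight of ten or more of the counted steps lay inside. Taken as it is, this step's barrier at B3LYP-D3(BJ)/def2-SVP misses the one at ωB97M-V/def2-TZVP by 2.4 kcal/mol; with the median added it reads 80.1 kcal/mol and misses by 2.5 kcal/mol: within the allowance; here the barrier at B3LYP-D3(BJ)/def2-SVP taken as it is lies nearer than the sum. This step is itself among the 53 steps counted.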